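`C[N:8](C)[C:2](=[O:7])[NH:6][CH:5]([OH:4])[OH:3]`

A: Start with the ring in which the bonds change: H5, C5, N6, C2 and N8, five atoms. The reactant is `C[N:8](C)[C:2](=[O:7])[NH:6][CH:5]([OH:4])[OH:3]`. C5 carries H5 and two hydroxyl groups and is bonded to N6. N6 is bonded to the carbonyl carbon C2, and C2 is bonded to the dimethylamino nitrogen N8.

B: And the ring is completed by the contact between H5 and N8. What comes out?

A: Three molecules: `[H]/[O+:4]=[C-:5]\[OH:3]`, `C[NH:8]C` and `[O:7]=[C:2]=[NH:6]`. N8-H5 forms. C5-H5 breaks, N8-C2 breaks and C5-N6 breaks. The whole change is `C[N:8](C)[C:2](=[O:7])[NH:6][CH:5]([OH:4])[OH:3]>>[H]/[O+:4]=[C-:5]\[OH:3].C[NH:8]C.[O:7]=[C:2]=[NH:6]`.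

B: So one molecule falls into three pieces, and H5 crosses the ring from carbon to nitrogen. I have three questions. Where on the path does the transition state lie? How high is it? Does H5 leave C5 while it binds to N8, or are these separate events?

A: We need conventions for that. For the bonds, the bond orders are of Wiberg's kind, in the IAO basis and the charges are IAO charges. For the energies, what follows is electronic energy at B3LYP-D3(BJ)/def2-SVP in the gas phase wherever nothing else is named, with each barrier counted from the minimum at the reactant end of the path.

B: Then take a point close to the reactant end of the stretch. Where does H5 stand between its two partners there, and what do the two bonds to nitrogen in the chain look like?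

A: The calculation gives a point of that kind: 2% into the stretch of the path in which the bonds change, the electronic energy at B3LYP-D3(BJ)/def2-SVP in the gas phase stands at 43.3 kcal/mol above the minimum at the reactant end of the path; N8-H5 is 2.06 Å long (bond order 0.02), C5-H5 is 1.09 Å long (0.89), N8-C2 is 1.41 Å long (1.07), C5-N6 is 1.71 Å long (0.81).

B: Now the top. Where is it?

A: According to the calculation, the transition state comes at 39% of the stretch of the path in which the bonds change. The profile has a barrier of 87.0 kcal/mol in electronic energy above the minimum at the reactant end of the path at B3LYP-D3(BJ)/def2-SVP in the gas phase. A single-point energy on the same geometry yields a barrier of 87.6 kcal/mol in electronic energy above the minimum at the reactant end of the path at ωB97M-V/def2-TZVP//B3LYP-D3(BJ)/def2-SVP in the gas phase.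

B: And the character of that saddle point, read from the bonds?

A: In the calculation, judged by how far the bond changes have come, the transition state is central.

B: My third question was about the hydrogen. It has one bond to give up and one to make.

A: The bond orders answer it: along the path C5-H5 and N8-H5 change together.

B: What about the path as a whole? Is there any resting place between the reactant and the three fragments?

A: The calculation finds that the path runs in one stage.

B: Then show me the product side. I want to see whether the amine has its hydrogen, how the link from N8 to C2 stands, and what remains between C5 and N6.

A: Beyond the saddle point the calculation has this to offer: 76% into the stretch of the path in which the bonds change, the electronic energy at B3LYP-D3(BJ)/def2-SVP in the gas phase stands at 75.2 kcal/mol above the minimum at the reactant end of the path; N8-H5 is 1.03 Å long (bond order 0.81), C5-H5 is 1.98 Å long (0.10), N8-C2 is 2.00 Å long (0.33), C5-N6 is 2.85 Å long (0.02).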